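Which bonds change in the step `COC(=O)[N-:2][N+:6](C)=[CH2:1].C[Se][CH:9]=[CH2:8]>>COC(=O)[N:2]1[N:6](C)[CH2:1][CH2:8][C@H:9]1[Se]C`, and what barrier does the calculation give it among the steps of its class?

The step drawn here, read from left to right, is a 1,3-dipolar cycloaddition of an azomethine imine to an alkene.

Two bonds have to be made: C1-C8 forms and N2-C9 forms. Two double bonds lose one bond each: C1-N6 drops to a single bond, and C8-C9 drops to a single bond. The bond between the two nitrogens is drawn single on both sides of the arrow.

The azomethine imine `[CH2:1]=[N+:6](C)[N-:2]C(=O)OC` is an open chain of three reacting atoms, C1, N6 and N2. C1 is a methylene end, double-bonded to N6. N6 carries a methyl group and the formal positive charge, and a single bond joins it to N2. N2 carries the formal negative charge and is bonded to the carbonyl carbon of a methyl ester group.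

The alkene `[CH2:8]=[CH:9][Se]C` has a methylene end at C8. Its other carbon, C9, bears one hydrogen and a selenium atom, and that selenium carries a methyl group. The new bonds therefore join the methylene end of the one molecule to the methylene end of the other, and the nitrogen with the ester group to the carbon with the selenium. The transition state of this step has the endo shape.

The product `COC(=O)[N:2]1[C@H:9]([Se]C)[CH2:8][CH2:1][N:6]1C` holds a new saturated five-membered ring of N2, N6, C1, C8 and C9, and it has no formal charges. C9 now bears N2, the selenium group, C8 and one hydrogen, and it is drawn as a stereocentre with one definite configuration.

The geometries come from B3LYP-D3(BJ)/def2-SVP; the barriers, electronic energies in the gas phase, count from the complex of the two partners. The barriers here count from the complex to which the two molecules first bind: at B3LYP-D3(BJ)/def2-SVP it lies 8.6 kcal/mol below them, and from them the barrier would read -0.3 kcal/mol, a negative number. One caution: in a basis of this size each partner borrows the other's basis functions once the two are close, which lowers the complex and the transition state by a few kcal/mol against the separated molecules (basis-set superposition). The barrier of this step: 8.3 kcal/mol at B3LYP-D3(BJ)/def2-SVP; 10.1 kcal/mol at B3LYP-D3(BJ)/def2-TZVP; the move, +1.8 kcal/mol. Its class, 133 steps computed alike, has a median of +2.3 kcal/mol for that change, with eight of ten from +1.6 kcal/mol to +2.9 kcal/mol: this step lies inside that span. A next step of this class computed alike: its barrier at B3LYP-D3(BJ)/def2-SVP plus the class's median, give or take 0.7 kcal/mol, is what to expect at B3LYP-D3(BJ)/def2-TZVP: it held in eight of ten or more of these steps. For this step too the sum came within the allowance: 10.6 kcal/mol, 0.5 kcal/mol from its barrier at B3LYP-D3(BJ)/def2-TZVP; without the median added the miss is 1.8 kcal/mol; this step is itself among the 133 steps counted.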